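Which bonds change when this diester gives up acetic acid, and what barrier does the step carry? The ring of atoms in which the bonds change stands at the saddle point of `C[C:8](=[O:7])[O:1][CH2:4][CH2:9]OC(=O)C(F)(F)F>>C[C:8]([OH:7])=[O:1].O=C(O[CH:9]=[CH2:4])C(F)(F)F`: six reacting atoms, in the order H9, C9, C4, O1, C8, O7. As drawn, from left to right, this step is an ester pyrolysis (syn elimination of an acid from a carboxylic or carbonic ester).

The reactant `C[C:8](=[O:7])[O:1][CH2:4][CH2:9]OC(=O)C(F)(F)F` is a chain of two methylene carbons, C4 and C9, with an ester group on each end. C4 bears two hydrogens and O1, the single-bonded oxygen of an acetate group. O1 is joined to C8, and C8 carries a methyl group and the carbonyl oxygen O7. C9 bears H9, one further hydrogen and the oxygen of a trifluoroacetate group, whose carbonyl carbon carries the trifluoromethyl group. That whole group stays on C9 through the step, and the methyl group stays on C8.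

Two bonds break and one forms. H9-C9 breaks and H9-O7 forms, so the hydrogen passes from carbon to the carbonyl oxygen of the acetate group. C4-O1 breaks, which parts the acetate group from the chain. C9-C4 rises to a double bond. O1-C8 rises to a double bond, and C8-O7 drops to a single bond.

Two molecules result. In `C[C:8](=[O:1])[OH:7]`, acetic acid, O7 now bears the former H9 and O1 is the carbonyl oxygen. In `[CH2:4]=[CH:9]OC(=O)C(F)(F)F`, the vinyl ester of trifluoroacetic acid, C9 bears one hydrogen and the ester oxygen, and C4 is a methylene end.

In this class one molecule passes through the saddle point; level, geometries and harmonic frequencies: B3LYP-D3(BJ)/def2-SVP, gas phase; both barriers count from the reactant at its lowest located minimum. Vibrations keep half a quantum each even at absolute zero: the zero-point energy; its change on the way to the saddle point goes into the barrier. A correction of -4.8 kcal/mol leads from 51.3 kcal/mol in electronic energy to 46.5 kcal/mol with zero-point energy. 208 reactions of the class are counted: their median correction is -4.7 kcal/mol, and four of five run from -5.1 kcal/mol to -4.2 kcal/mol. Taking 4.7 kcal/mol off the electronic barrier of each of these reactions gave the one with zero-point energy to within 0.5 kcal/mol in at least four cases in five: the margin to keep. 51.3 kcal/mol less 4.7 kcal/mol leaves 46.6 kcal/mol; computed: 46.5 kcal/mol; the gap, 0.1 kcal/mol, lies inside the margin.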